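In `CC(C)[N:5]=[N+:6]=[N-:8].Fc1cc(F)cc([C:2]#[N:3])c1>>CC(C)[n:5]1[n:6][n:8][n:3][c:2]1-c1cc(F)cc(F)c1` the bonds to make are N5-C2 and N8-N3, and those two close a new ring. Nothing has to break outright: C2-N3, N5-N6 and N6-N8 all stay in that ring, and the order of each goes down. A ring of five reacting atoms at the transition state is common to all four members.

The azide partner is the same every time, `CC(C)[N:5]=[N+:6]=[N-:8]`, with its isopropyl group on N5 and with N8 at the free end. Only the group on C2 of the nitrile changes, and that group is bonded directly to a reacting atom. The members fall into two pairs as drawn. The 3,5-difluorophenyl member brings `[N:3]#[C:2]c1cc(F)cc(F)c1` and the 3-chlorophenyl member brings `[N:3]#[C:2]c1cccc(Cl)c1`: in both, C2 is joined to a carbon of a benzene ring, and the halogens stand meta to that carbon. The 1,3-dioxolan-2-yl member brings `[N:3]#[C:2]C1OCCO1` and the methoxymethyl member brings `COC[C:2]#[N:3]`: here C2 is joined to a saturated carbon carrying oxygen, two oxygens in the first case and one in the second.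

How high is the climb to the transition state for each of these nitriles, and what else changes along with it? What follows is electronic energy at ωB97M-V/def2-TZVP on geometries from B3LYP-D3(BJ)/def2-SVP in the gas phase, with each barrier counted from the separated molecules, wherever nothing else is named. Side by side, the members stand in rising order of the barrier in electronic energy above the separated molecules at ωB97M-V/def2-TZVP//B3LYP-D3(BJ)/def2-SVP in the gas phase: the 1,3-dioxolan-2-yl member, 20.9 kcal/mol; the methoxymethyl member, 22.4 kcal/mol; the 3,5-difluorophenyl member, 23.6 kcal/mol, and the 3-chlorophenyl member, 24.3 kcal/mol, about the same. The whole series spans a range of 3.4 kcal/mol between the lowest and the highest value of the barrier in electronic energy above the separated molecules at ωB97M-V/def2-TZVP//B3LYP-D3(BJ)/def2-SVP in the gas phase in the series.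

Now for the transition states themselves. Charges are IAO charges and bond orders are Wiberg bond orders in the IAO basis, at B3LYP-D3(BJ)/def2-SVP. The transition state is early in all four members. How far have the two new bonds come at that point? In the benzene-ring pair, on average the two forming bonds stand at 30% of their change in bond order at the transition state of the 3,5-difluorophenyl member, and on average the two forming bonds stand at 30% of their change in bond order at the transition state of the 3-chlorophenyl member. In the oxygen pair, on average the two forming bonds stand at 29% of their change in bond order at the transition state of the 1,3-dioxolan-2-yl member, and on average the two forming bonds stand at 29% of their change in bond order at the transition state of the methoxymethyl member.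

What gap is left between the azide and the nitrile carbon? The optimised structures of the benzene-ring pair have an N5-C2 distance of 1.92 Å at the transition state of the 3,5-difluorophenyl member and an N5-C2 distance of 1.92 Å at the transition state of the 3-chlorophenyl member. Those of the oxygen pair have an N5-C2 distance of 1.89 Å at the transition state of the 1,3-dioxolan-2-yl member and an N5-C2 distance of 1.91 Å at the transition state of the methoxymethyl member.

And what charge does the nitrile carbon carry there? The benzene-ring pair has 0.13 e on C2 at the transition state of the 3,5-difluorophenyl member and 0.13 e on C2 at the transition state of the 3-chlorophenyl member. The oxygen pair has 0.09 e on C2 at the transition state of the 1,3-dioxolan-2-yl member and 0.11 e on C2 at the transition state of the methoxymethyl member.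

The energy of the whole step comes next. In rising order of the reaction energy in electronic energy between the separate, relaxed molecules of the two sides at ωB97M-V/def2-TZVP//B3LYP-D3(BJ)/def2-SVP in the gas phase: the 1,3-dioxolan-2-yl member, -38.3 kcal/mol; the methoxymethyl member, -36.7 kcal/mol; the 3,5-difluorophenyl member, -34.7 kcal/mol, and the 3-chlorophenyl member, -34.3 kcal/mol, about the same. Does the reaction energy go along with the barrier here? Among the four members, in every pair that differs in both, the lower barrier in electronic energy above the separated molecules at ωB97M-V/def2-TZVP//B3LYP-D3(BJ)/def2-SVP in the gas phase goes with the lower reaction energy between the separate, relaxed molecules of the two sides.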